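Notes to self on a cyclobutenone pair, one group swapped. Both reactants are four-membered rings with a ketone in the ring. The isopropyl member is `CC(C)[C:1]1=[CH:2][C:4](=O)[C@H:6]1C` and the methoxy member is `CO[C:1]1=[CH:2][C:4](=O)[C@H:6]1C`. Going round the ring: C1 carries the varied group and is double-bonded to C2, C2 is joined to the carbonyl carbon C4, C4 is joined to C6, and C6 carries a methyl group and closes back to C1. The step, drawn for the isopropyl member: `CC(C)[C:1]1=[CH:2][C:4](=O)[C@H:6]1C>>CC(C)/[C:1]([CH:2]=[C:4]=O)=[CH:6]\C`. C4-C6 breaks. C4-C2 rises to a double bond. C1-C6 rises to a double bond. C2-C1 drops to a single bond. The group on C1 is the only difference between the members. C1 stands on two of the four bonds that change and is bonded to C6, one end of the breaking bond. The varied group itself sits on neither end of C4-C6.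

What should the swap do? The forecaster reasoned that the methoxy oxygen would donate its lone pair through the ring double bond into the carbonyl, and that this would stabilize the closed ring. The forecaster thought the open ketene would be a weaker acceptor, and it expected that stabilization to fade along the path. An isopropyl group was thought to act on reactant and transition state roughly equally. The forecaster concluded that the isopropyl member would have the lower barrier, and it guessed the size of the gap.

The level is ωB97M-V/def2-TZVP//B3LYP-D3(BJ)/def2-SVP in the gas phase and the energies are given in electronic energy, unless something else is named; a barrier is counted from the reactant at its lowest located minimum. On the direction of the effect: the blind forecast that the isopropyl member would have the lower barrier does not hold: the barrier in electronic energy above the reactant at its lowest located minimum at ωB97M-V/def2-TZVP//B3LYP-D3(BJ)/def2-SVP in the gas phase for the isopropyl member, 28.6 kcal/mol, is higher than that for the methoxy member, 27.4 kcal/mol. The blind forecast of 3.5 kcal/mol for the gap by which the isopropyl member would lie below the other, both barriers taken in electronic energy above the reactant at its lowest located minimum at ωB97M-V/def2-TZVP//B3LYP-D3(BJ)/def2-SVP in the gas phase, came out 4.7 kcal/mol too large. Written as one difference, the barrier in electronic energy above the reactant at its lowest located minimum at ωB97M-V/def2-TZVP//B3LYP-D3(BJ)/def2-SVP in the gas phase of the isopropyl member lies 1.2 kcal/mol above that of the methoxy member.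

Now the two transition states, bond by bond. The charges are IAO charges and the bond orders are of Wiberg's kind, in the IAO basis, at B3LYP-D3(BJ)/def2-SVP. The transition state is central in both members. Start with the bond that breaks, C4-C6, and its carbonyl end, C4: the two members are about the same in the share of its change in bond order that C4-C6 has made and the charge on C4, all at the transition state. Next comes the other end of that bond, C6, the atom bonded to C1, which carries the varied group. Here the charge on C6 at the transition state of the isopropyl member, -0.21 e, is more positive than that at the transition state of the methoxy member, -0.24 e.

Then where the step ends: the open ketenes `C/C=C(/C=C=O)C(C)C` and `C/C=C(/C=C=O)OC`. Between ring and open chain, the reaction energy in electronic energy between the separate, relaxed molecules of the two sides at ωB97M-V/def2-TZVP//B3LYP-D3(BJ)/def2-SVP in the gas phase for the isopropyl member, 2.5 kcal/mol, is lower than that for the methoxy member, 7.5 kcal/mol.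

A last look at the two barriers, at the level of the geometries: the barrier in electronic energy above the reactant at its lowest located minimum at B3LYP-D3(BJ)/def2-SVP in the gas phase for the methoxy member, 23.8 kcal/mol, is lower than that for the isopropyl member, 25.6 kcal/mol.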